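`C/[N:3]=[N+:2](\C)[N-:6]C(=O)C(F)(F)F.c1coc([C:8]#[CH:7])n1`

Look at the drawing with me and start with what sits on the reacting atoms. In the three-nitrogen partner, N3 carries a methyl group. N2, in the middle, carries a methyl group and the formal positive charge. N6 carries the formal negative charge and a trifluoroacetyl group. In the other partner, C8 carries an oxazole ring and C7 carries a hydrogen. Here is the whole step: `C/[N:3]=[N+:2](\C)[N-:6]C(=O)C(F)(F)F.c1coc([C:8]#[CH:7])n1>>C[N:3]1[N:2](C)[N:6](C(=O)C(F)(F)F)[CH:7]=[C:8]1c1ncco1`.

The step drawn here, read from left to right, is a 1,3-dipolar cycloaddition of an azimine to an alkyne.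

What has to change? Two bonds form. Which atom meets which? N3-C8 forms at the carbon with the oxazole ring, and N6-C7 forms at the carbon with the hydrogen. N3-N2 drops to a single bond. C8-C7 is a triple bond on the left and a double bond on the right. The product has a ring of five atoms, with the oxazole ring on C8 and the trifluoroacetyl group on N6. At the saddle point, the reacting atoms form a ring of five atoms.

The saddle point and the minima on both sides were optimised at B3LYP-D3(BJ)/def2-SVP, and every other level you meet in this case is a single point on those geometries. So what is open? How high is the barrier at each level? How far does each level stand from the geometry's own? Energies are given in electronic energy at B3LYP-D3(BJ)/def2-SVP in the gas phase, unless something else is named, and a barrier is counted from the separated molecules.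

Begin with the geometry's own level: the calculation finds a 3.2 kcal/mol barrier in electronic energy above the separated molecules at B3LYP-D3(BJ)/def2-SVP in the gas phase. Change the basis set and you have a 2.9 kcal/mol barrier in electronic energy above the separated molecules at B3LYP-D3(BJ)/6-31G(d)//B3LYP-D3(BJ)/def2-SVP in the gas phase. On that basis set the calculation also has a 12.0 kcal/mol barrier in electronic energy above the separated molecules at B3LYP/6-31G(d)//B3LYP-D3(BJ)/def2-SVP in the gas phase. A different functional on the same basis set yields a 6.0 kcal/mol barrier in electronic energy above the separated molecules at M06-2X/6-31G(d)//B3LYP-D3(BJ)/def2-SVP in the gas phase. Back on the basis set of the geometry, one further functional comes to a 2.0 kcal/mol barrier in electronic energy above the separated molecules at PBE0-D3(BJ)/def2-SVP//B3LYP-D3(BJ)/def2-SVP in the gas phase.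

And the other end of the step, the product against the reactants? You start from a reaction energy of -69.5 kcal/mol in electronic energy between the separate, relaxed molecules of the two sides at B3LYP-D3(BJ)/def2-SVP in the gas phase. Next comes a reaction energy of -68.2 kcal/mol in electronic energy between the separate, relaxed molecules of the two sides at B3LYP-D3(BJ)/6-31G(d)//B3LYP-D3(BJ)/def2-SVP in the gas phase. After that you have a reaction energy of -59.9 kcal/mol in electronic energy between the separate, relaxed molecules of the two sides at B3LYP/6-31G(d)//B3LYP-D3(BJ)/def2-SVP in the gas phase. The remaining two are a reaction energy of -72.2 kcal/mol in electronic energy between the separate, relaxed molecules of the two sides at M06-2X/6-31G(d)//B3LYP-D3(BJ)/def2-SVP in the gas phase and a reaction energy of -77.9 kcal/mol in electronic energy between the separate, relaxed molecules of the two sides at PBE0-D3(BJ)/def2-SVP//B3LYP-D3(BJ)/def2-SVP in the gas phase.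

Now go back to the barrier and take the levels in the same order as before, each against the geometry's own. In electronic energy in the gas phase, the change from B3LYP-D3(BJ)/def2-SVP to B3LYP-D3(BJ)/6-31G(d)//B3LYP-D3(BJ)/def2-SVP moves the barrier, counted from the separated molecules, by 0.2 kcal/mol, which counts as about the same. Next, in electronic energy in the gas phase, the change from B3LYP-D3(BJ)/def2-SVP to B3LYP/6-31G(d)//B3LYP-D3(BJ)/def2-SVP raises the barrier, counted from the separated molecules, by 8.8 kcal/mol. Then, in electronic energy in the gas phase, the change from B3LYP-D3(BJ)/def2-SVP to M06-2X/6-31G(d)//B3LYP-D3(BJ)/def2-SVP raises the barrier, counted from the separated molecules, by 2.8 kcal/mol. Finally, in electronic energy in the gas phase, the change from B3LYP-D3(BJ)/def2-SVP to PBE0-D3(BJ)/def2-SVP//B3LYP-D3(BJ)/def2-SVP lowers the barrier, counted from the separated molecules, by 1.2 kcal/mol. Outside that comparison, ωB97M-V/def2-TZVP, which benchmarks usually find more accurate, gives this step a barrier of 9.6 kcal/mol and a reaction energy of -66.2 kcal/mol on the same geometries.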